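Bonds to make and break in `CCC/[CH:5]=[CH:3]/[CH2:6][Si:2](F)(F)F>>CCC[C@@H:5]([CH:3]=[CH2:6])[Si:2](F)(F)F`: Si2-C5 forms and Si2-C6 breaks. The step drawn here, read from left to right, is a 1,3-silyl shift of an allylsilane.

Now the drawing, atom by atom. In the reactant, silicon carries three fluorines and sits on C6, a methylene carbon. C6 is joined to C3, and C3 is doubly bonded to C5, which holds a hydrogen and the propyl chain. In the product, silicon sits on C5. C6-C3 rises to a double bond and C3-C5 drops to a single bond. So C6 ends as a methylene end, and C5 ends as a saturated carbon holding silicon, the propyl chain, C3 and a hydrogen. Silicon keeps its three fluorines throughout, and C3 stands between the carbon silicon leaves and the carbon it reaches.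

Open questions for later me: how far is silicon from each carbon at the top of the path? Is there a resting point on the way? Where does the charge go? How high is the climb, and where does the step end?

Geometry comes first. Silicon starts on C6 with Si2-C6 measuring 1.85 Å at the reactant end of the path, and it ends on C5 with Si2-C5 measuring 1.86 Å at the product end of the path. The optimised transition state has 2.15 Å for Si2-C5 and 2.17 Å for Si2-C6 at the transition state. On the resting point, the path has a single stage.

Bond orders next: the charges are IAO charges and the bond orders are of Wiberg's kind, in the IAO basis, at B3LYP-D3(BJ)/def2-SVP. The two bonds to silicon appear as Si2-C5 with a bond order of 0.36 at the transition state and Si2-C6 with a bond order of 0.36. The carbon frame shows C6-C3 with a bond order of 1.28 and C3-C5 with a bond order of 1.28. How far along is each bond to silicon? In the calculation, Si2-C5 has covered 42% of the way to its product bond order, and Si2-C6 has covered 60% of the way to its product bond order. Averaged over the pair, the picture is this: the two forming and breaking bonds have made 51% of their change in bond order on average. The frame and the silicon bonds come with a synchronicity of 0.83 at the transition state. As for the place of this point on the path, the saddle point is central.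

Does silicon take up or give off charge on the way there? The calculation has 1.77 e on Si2 at the reactant end of the path and 1.77 e on Si2 at the transition state. The carbon being left shows -0.58 e on C6 at the reactant end of the path and -0.48 e on C6 at the transition state. The carbon being reached shows -0.13 e on C5 at the reactant end of the path and -0.30 e on C5 at the transition state.

Now the energies: unless something else is named, barriers are counted from the minimum at the reactant end of the path and given in free energy (harmonic, 1 atm), in the gas phase, at ωB97M-V/def2-TZVP//B3LYP-D3(BJ)/def2-SVP. How high is the climb? The computed answer is a barrier of 48.3 kcal/mol above the minimum at the reactant end of the path, in free energy (harmonic, 1 atm) at ωB97M-V/def2-TZVP//B3LYP-D3(BJ)/def2-SVP in the gas phase. Where does the step end? The path closes with a 6.1 kcal/mol reaction energy between the minima at the two ends of the path, in free energy (harmonic, 1 atm) at ωB97M-V/def2-TZVP//B3LYP-D3(BJ)/def2-SVP in the gas phase. One check on the surroundings remains, and in the calculation, going from the gas phase to a conductor-like polarizable continuum model of acetonitrile at B3LYP-D3(BJ)/def2-SVP, in electronic energy, lowers the barrier, counted from the reactant at its lowest located minimum, by 2.2 kcal/mol.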